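Bonds to account for, read off `Fc1cccc(-c2ccccc2[C:9]2=[CH:7][C:10](=[O:6])[C:3](=[O:1])[O:2]2)c1>>Fc1cccc(-c2ccccc2[C:9]([CH:7]=[C:10]=[O:6])=[O:2])c1.[C-:3]#[O+:1]`: O2-C3 and C3-C10 are the two that break, and no new bond forms between atoms that start apart. Everything else is a change of order among atoms already joined. The reactant is `O=C1C=C(c2ccccc2-c2cccc(F)c2)OC1=O`, and the products are `O=C=CC(=O)c1ccccc1-c1cccc(F)c1` and `[C-]#[O+]`. The step drawn here, read from left to right, is a loss of carbon monoxide from a furan-2,3-dione to an alpha-oxoketene.

Now the atoms, one at a time. The reactant's ring has five members: O2, C3, C10, C7 and C9, in that order, with O2 joined to C9. C3 carries O1 as a carbonyl oxygen and C10 carries O6 the same way, so the ring holds two carbonyl carbons side by side. C7 carries one hydrogen and is double-bonded to C9. C9 is the only ring carbon with a carbon substituent: a benzene ring, and the position next to that attachment holds a second aryl ring, with a fluorine meta to the link between the two rings.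

Now cut the ring. C3 is bonded in the ring to O2 and C10 alone, and those are the two bonds that break, so C3 departs with O1 as carbon monoxide. C3-O1 goes from the double bond of the ring carbonyl to the triple bond of the small product, drawn with a formal negative charge on C3 and a formal positive one on O1.

What remains is an open chain. O2 stays on C9, and O2-C9 rises to a double bond, which makes C9 a ketone carbon that still bears the aryl group. C7-C9 drops to a single bond. C10-C7 rises to a double bond. C10 keeps O6, and the chain ends in C7, C10 and O6 as a ketene, with C7 still holding its hydrogen. The fluorinated biaryl unit has no labelled atoms in the drawing, and it stays on C9 in the product.

Energies are electronic, at B3LYP-D3(BJ)/def2-SVP in the gas phase, counted from the minimum at the reactant end of the path; how far a bond has come means the share made of its change in Wiberg bond order between the path's two ends. The barrier comes to 28.1 kcal/mol, the reaction energy to +18.2 kcal/mol. The saddle point has O2-C3 at 2.06 Å (bond order 0.25) and C3-C10 at 2.08 Å (bond order 0.36). 67%: so far, on the mean, the two breaking bonds have come at the saddle point; over 158 steps of the class, computed alike, the median is 69%, and the middle eight tenths run from 65% to 74%: this step lies inside that span. Of these steps the half with a reaction energy of +18.8 kcal/mol or under has its saddle points at a median of 67%, the other half at 72%: in this class the bonds have come less far at the saddle points of the less uphill steps; this step is of the less uphill half. Three classes, computed alike and ordered by their median reaction energies, each with that median and, behind it, the median of how far the bonds have come at its saddle points: 196 steps of the kind a retro-Diels-Alder loss of dinitrogen from the bicyclic adduct of an azine and an alkene: -35.2 kcal/mol, 39%; 2,117 steps of the kind a Claisen-type [3,3]-sigmatropic rearrangement of an allyl vinyl or allyl aryl ether, sulfide or amine: -16.3 kcal/mol, 44%; this step's own class, 158 steps: +18.8 kcal/mol, 69%. Of every 100 steps of this step's class 78 have the bond in O2-C3's place further along at the saddle point, 0 the one in C3-C10's place, and in 22 the two are level or no call can be made; in this step O2-C3 is the further along. A next step of this step's class has 5 points to allow for around the class's median: eight of ten or more of its steps keep within that; less far the less uphill that next step is.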